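`Br[C:3]#[N+:8][O-:6].COC[C:5](C(=O)OC)=[CH2:4]`

The question: when the group on C3 of a nitrile oxide changes from bromo to methyl, chloro and hydrogen in its addition to one and the same alkene, how high are the barriers, and which other quantity goes with them?

Start with the groups on the reacting atoms. The alkene `[CH2:4]=[C:5](COC)C(=O)OC` is common to all four members. Its C5 carries an ester group and a methoxymethyl group, and its C4 is a bare methylene end. The dipole has C3 triply bonded to N8 as drawn, and N8 is bonded to O6, with the formal positive charge on N8 and the formal negative charge on O6. The only thing that varies is the group on C3. That atom bears bromine in `[O-:6][N+:8]#[C:3]Br`, a methyl group in `C[C:3]#[N+:8][O-:6]`, chlorine in `[O-:6][N+:8]#[C:3]Cl` and hydrogen in `[CH:3]#[N+:8][O-:6]`. The varied group therefore sits directly on a reacting atom, one bond from the new C3-C5 bond. As drawn, the members fall into three sorts: two carry a halogen on C3, one carries a carbon group, and one carries hydrogen.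

The bromo member stands for all four: `Br[C:3]#[N+:8][O-:6].COC[C:5](C(=O)OC)=[CH2:4]>>COC[C@:5]1(C(=O)OC)[C:3](Br)=[N:8][O:6][CH2:4]1`. C3-C5 forms and O6-C4 forms in the same step, and the reacting atoms make a ring of five atoms at the transition state. C5-C4 drops to a single bond, and C3-N8, triple as drawn in the dipole, is drawn as a double bond in the product. The product ring runs through C3, N8, O6, C4 and C5. The varied group stays on C3, next to C5, which now bears four carbon neighbours.

From the structures alone, the forecaster expected the order to depend on what each group does to the dipole. The forecaster reasoned that a hydrogen on C3 would cost almost nothing to bend and would not get in the way at C5, so the hydrogen member should have the lowest barrier. The forecaster assumed that the ester would make the alkene electron-poor and that the dipole would act mainly as the donor. The forecaster argued that halogens should help through their lone pairs and should bend more readily than a methyl group. The forecaster thought that a softer and more loosely bonded bromine would lower the distortion cost slightly more than chlorine. Methyl was thought to give only modest donation, a stiffer bend and the greatest demand for room beside C5, and it should therefore carry the highest barrier. The forecaster expected that the barriers would rise from the hydrogen member through the bromo and chloro members to the methyl member.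

Energies enter here, and the level is ωB97M-V/def2-TZVP//B3LYP-D3(BJ)/def2-SVP in the gas phase and the energies are given in electronic energy, unless something else is named; a barrier is counted from the separated molecules. On the height of the barriers, the blind forecast that the barriers would rise in the order the hydrogen member, the bromo member, the chloro member and the methyl member does not hold: in rising order of the barrier in electronic energy above the separated molecules at ωB97M-V/def2-TZVP//B3LYP-D3(BJ)/def2-SVP in the gas phase: the chloro member, 8.9 kcal/mol, and the bromo member, 9.0 kcal/mol, about the same; the methyl member, 11.6 kcal/mol; the hydrogen member, 14.4 kcal/mol. The calculation finds a range of 5.5 kcal/mol between the lowest and the highest value of the barrier in electronic energy above the separated molecules at ωB97M-V/def2-TZVP//B3LYP-D3(BJ)/def2-SVP in the gas phase in the series.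

Which quantity goes with these barriers? The reaction energy comes first. In the calculation, in rising order of the reaction energy in electronic energy between the separate, relaxed molecules of the two sides at ωB97M-V/def2-TZVP//B3LYP-D3(BJ)/def2-SVP in the gas phase: the chloro member, -57.4 kcal/mol; the bromo member, -54.6 kcal/mol; the hydrogen member, -46.3 kcal/mol, and the methyl member, -46.2 kcal/mol, about the same. Does the reaction energy go along with the barrier here?

Among the four members, in every pair that differs in both, the lower barrier in electronic energy above the separated molecules at ωB97M-V/def2-TZVP//B3LYP-D3(BJ)/def2-SVP in the gas phase goes with the lower reaction energy between the separate, relaxed molecules of the two sides; in one further pair the barrier differs though the reaction energy does not.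

Now the C3-C5 distance at the transition state. The optimised structures have a C3-C5 distance of 2.31 Å at the transition state of the bromo member and a C3-C5 distance of 2.26 Å at the transition state of the methyl member. The other two members have a C3-C5 distance of 2.33 Å at the transition state of the chloro member and a C3-C5 distance of 2.23 Å at the transition state of the hydrogen member. Does the C3-C5 distance go along with the barrier?

Among the four members, in every pair that differs in both, the lower barrier in electronic energy above the separated molecules at ωB97M-V/def2-TZVP//B3LYP-D3(BJ)/def2-SVP in the gas phase goes with the longer C3-C5 distance at the transition state; in one further pair the barrier differs though that distance does not.

The other forming bond is O6-C4. Across the members, in rising order of the length of O6-C4 at the transition state: the methyl member, 2.10 Å; the bromo member, 2.24 Å, and the hydrogen member, 2.24 Å, about the same; the chloro member, 2.28 Å. And the O6-C4 distance at the transition state, does it go along with the barrier?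

Among the four members, in three of the four pairs that differ in both, the lower barrier in electronic energy above the separated molecules at ωB97M-V/def2-TZVP//B3LYP-D3(BJ)/def2-SVP in the gas phase goes with the longer O6-C4 distance at the transition state, in the other one with the shorter; in one further pair the barrier differs though that distance does not.

Bond order is the remaining quantity. Here bond orders are Wiberg bond orders in the IAO basis, at B3LYP-D3(BJ)/def2-SVP. The transition state is early in all four members. C3-C5 has made 24% of its change in bond order at the transition state of the bromo member, and C3-C5 has made 28% of its change in bond order at the transition state of the methyl member. C3-C5 has made 22% of its change in bond order at the transition state of the chloro member, and C3-C5 has made 29% of its change in bond order at the transition state of the hydrogen member. For the oxygen end of the new ring, in rising order of the share of its change in bond order that O6-C4 has made at the transition state: the chloro member, 25%, and the bromo member, 27%, and the hydrogen member, 29%, about the same; the methyl member, 35%. Side by side, the two forming bonds give this for three members: O6-C4 and C3-C5 are about equally far along at the transition state of the bromo member, and O6-C4 and C3-C5 are about equally far along at the transition state of the chloro member. Likewise, at the transition state of the hydrogen member, O6-C4 and C3-C5 are about equally far along.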